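`CC(=O)O[C@H]1C[C@H:2]2[C:9](=O)[O:7][C@@H:4]1[CH:1]=[CH:6]2`

A: Start with the groups. C9 is a carbonyl carbon bonded to C2 and to O7, and O7 runs on to C4, so a lactone bridge spans C2 and C4. C4 stands next to the ring carbon that bears the acetoxy group. C2 has a methylene carbon as its neighbour. C1 and C6 carry the double bond between C4 and C2.

B: What is drawn for the step?

A: The step as drawn is `CC(=O)O[C@H]1C[C@H:2]2[C:9](=O)[O:7][C@@H:4]1[CH:1]=[CH:6]2>>O=[C:9]=[O:7].CC(=O)O[C@H]1C[CH:2]=[CH:6][CH:1]=[CH:4]1`. As drawn, from left to right, this step is a retro-Diels-Alder loss of carbon dioxide from the bicyclic adduct of a 2-pyrone and an alkene.

B: Which bonds change?

A: C2-C9 and C4-O7 break. C2-C6 rises to a double bond, C1-C4 rises to a double bond, O7-C9 rises to a double bond, and C6-C1 drops to a single bond.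

B: What would one expect from the structures alone?

A: The forecaster reasoned that the fragmentation would pass through one transition state with no intermediate. The path should then run in one stage.

B: And the two breaking bonds?

A: The forecaster expected C4-O7 to change ahead of C2-C9. It reasoned that electron density could drain onto O7. It thought that C4 could tolerate positive or radical character next to the C1 to C6 double bond. C2 was mistakenly thought to have no comparable support once stretched, though it stands next to the same double bond. The acetoxy group should leave that ordering unchanged.

B: Where on the path would the transition state sit?

A: It would be central, with the bond-breaking partly advanced.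

B: And the height?

A: The forecaster argued that both bonds would have to weaken before the gain from linear carbon dioxide could appear. It reasoned that the emerging conjugated diene would help only in part.

B: Then the path itself.

A: Unless the sentence names something else, read every energy as electronic energy at B3LYP-D3(BJ)/def2-SVP in the gas phase and every barrier as measured from the minimum at the reactant end of the path. Charges are IAO charges and bond orders are Wiberg bond orders in the IAO basis.

B: What do C2-C9 and C4-O7 look like on the way up?

A: 51% into the stretch of the path in which the bonds change, the electronic energy at B3LYP-D3(BJ)/def2-SVP in the gas phase stands at 33.1 kcal/mol above the minimum at the reactant end of the path; C2-C9 is 1.80 Å long (bond order 0.59), C4-O7 is 2.17 Å long (0.29).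

B: Where does the transition state lie?

A: The transition state lies at 52% of the stretch of the path in which the bonds change. The blind forecast that the transition state would be central holds: the two breaking bonds have made 55% of their change in bond order at the transition state, on average: by that measure (under 40% early, over 60% late) it is central; where it lies on the way, in per cent of the stretch, is another measure.

B: Do C2-C9 and C4-O7 change together or one after the other?

A: The blind forecast that C4-O7 would change before C2-C9 along the path holds: along the path C2-C9 lags behind C4-O7. In the calculation, C4-O7 has made half of its change by 39% of the stretch of the path in which the bonds change, and C2-C9 has made half of its change by 59% of that stretch.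

B: How high is the barrier?

A: The calculation gives a barrier of 40.2 kcal/mol above the minimum at the reactant end of the path, in electronic energy at ωB97M-V/def2-TZVP//B3LYP-D3(BJ)/def2-SVP in the gas phase. Beside it stands a barrier of 33.1 kcal/mol above the minimum at the reactant end of the path, in electronic energy at B3LYP-D3(BJ)/def2-SVP in the gas phase. The blind forecast of 33.0 kcal/mol for the barrier in electronic energy above the minimum at the reactant end of the path at B3LYP-D3(BJ)/def2-SVP in the gas phase lies 0.1 kcal/mol under the calculated value and counts as a hit.

B: And the shape of the profile?

A: The blind forecast that the path would run in one stage holds: the path runs in one stage.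

B: What remains of C2-C9 and C4-O7 beyond the transition state?

A: 73% into the stretch of the path in which the bonds change, the electronic energy at B3LYP-D3(BJ)/def2-SVP in the gas phase stands at 26.7 kcal/mol above the minimum at the reactant end of the path; C2-C9 is 2.06 Å long (bond order 0.27), C4-O7 is 2.31 Å long (0.09). The point at 73% of that stretch is not the path's end: its energy stands 38.2 kcal/mol above the minimum at the product end of the path. The step comes out with a reaction energy of -11.5 kcal/mol between the minima at the two ends of the path, in electronic energy at B3LYP-D3(BJ)/def2-SVP in the gas phase.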